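I start with what is drawn. The reactant is `C=[C:3](ON)[CH:4]([OH:2])[OH:7]`. C4 carries two hydroxyl groups, O2 and O7, one hydrogen, H4, and a bond to C3. C3 is an alkene carbon. It bears an aminooxy group and a terminal methylene partner. The products are `[H]/[O+:2]=[C-:4]\[OH:7]` and `C=[CH:3]ON`.

Now the bookkeeping. C4-C3 breaks. C4-H4 breaks. C3-H4 forms. So H4 moves from one carbon to its neighbour, and C4 departs with both of its oxygens. C3, C4 and H4 make a three-membered ring at the transition state. The oxygens stay outside that ring.

What would one expect from the structures alone? The forecaster reasoned that this step is the reverse of a carbene insertion into a vinylic bond to hydrogen. It reasoned that the insertion direction should be the easy one, so the forward step should cost a lot of energy. The forecaster thought that the two hydroxyl groups would stabilise the departing carbon fragment by lone-pair donation, and it thought that this would bring the cost down. It expected the barrier to lie somewhat above the reaction energy. The forecaster inferred that a step so costly should have a late transition state. It pictured H4 leaving C4 as carbene character develops, and it expected the bond to C3 to tighten only then. That would put the change in C4-H4 ahead of the change in C3-H4. It expected one stage, with no plateau on the way.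

Now I walk the path. I fix my conventions before I go on: energies are given in electronic energy at B3LYP-D3(BJ)/def2-SVP in the gas phase, unless something else is named, and a barrier is counted from the minimum at the reactant end of the path. Also, the bond orders are of Wiberg's kind, in the IAO basis.

I begin near the reactant end and look at where H4 stands between its two carbons. There, at 4% of the stretch of the path in which the bonds change the electronic energy at B3LYP-D3(BJ)/def2-SVP in the gas phase is 45.9 kcal/mol above the minimum at the reactant end of the path, with C3-H4 at 1.61 Å (bond order 0.10), C4-H4 at 1.23 Å (0.74), C4-C3 at 1.48 Å (0.98).

Where is the top? The transition state comes at 20% of the stretch of the path in which the bonds change. The climb to it comes out as a 72.8 kcal/mol barrier in electronic energy above the minimum at the reactant end of the path at B3LYP-D3(BJ)/def2-SVP in the gas phase. A second level on the same geometry gives a 78.4 kcal/mol barrier in electronic energy above the minimum at the reactant end of the path at ωB97M-V/def2-TZVP//B3LYP-D3(BJ)/def2-SVP in the gas phase. On the height, the blind forecast of 55.0 kcal/mol for the barrier in electronic energy above the minimum at the reactant end of the path at B3LYP-D3(BJ)/def2-SVP in the gas phase lies 17.8 kcal/mol under the calculated value.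

How should I place that saddle point? The blind forecast that the transition state would be late does not hold: judged by how far the bond changes have come, the transition state is central.

Beyond the top I watch the carbon-carbon bond, and I check what remains between C4 and H4. In the middle of the stretch, at 51% of the stretch of the path in which the bonds change the electronic energy at B3LYP-D3(BJ)/def2-SVP in the gas phase is 64.7 kcal/mol above the minimum at the reactant end of the path, with C3-H4 at 1.10 Å (bond order 0.86), C4-H4 at 2.00 Å (0.04), C4-C3 at 1.68 Å (0.71).

Do the bonds change as one set? I ask about the carbon-carbon bond against the hydrogen's old bond. Along the path C4-H4 changes before C4-C3. Against the hydrogen's new bond the finding is that along the path C4-C3 lags behind C3-H4.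

That leaves the two bonds to H4 against each other. For this pair, the blind forecast that C4-H4 would change before C3-H4 along the path has the printed bond orders leaning in its favour: they put C4-H4 ahead, though the lead is not large enough on every measure for a firm call.

One question is left, the overall form of the path. As to that form, the forecast that the path would run in one stage does not hold: the path runs in two stages through a single transition state, with no minimum between them.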